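The bonds to be made and broken are read from the drawn reaction, `O=[C:1]=[CH2:4].O=[C:5]=[CH:2]Cl>>O=[C:1]1[CH2:4][C:5](=O)[C@@H:2]1Cl`. The step drawn here, read from left to right, is a [2+2] cycloaddition of two ketenes to a cyclobutane-1,3-dione. Two bonds form, C4-C5 and C1-C2, and no bond is lost outright. C4-C1 and C2-C5, each a carbon-carbon double bond in its ketene, each drops to a single bond. On the left stand the two ketenes. In one, C1 carries the oxygen and is double-bonded to C4, a methylene end with two hydrogens. In the other, C5 carries the oxygen and is double-bonded to C2, which bears one hydrogen and one chlorine. On the right stands a single molecule, a four-membered ring of carbon atoms running C1, C4, C5, C2. C1 and C5 are ketone carbons, each with its oxygen. C4 is the ring methylene between them, and C2, the other link between them, bears the hydrogen and the chlorine and is drawn with a stereo mark, though it is not a stereocentre, as its two ring arms differ only in their labels. A reaction energy is the difference between the separate, relaxed molecules of the two sides; the geometries come from B3LYP-D3(BJ)/def2-SVP and stay the same at both levels; the comparison is of electronic energies in the gas phase. The reaction energy of this step is -29.1 kcal/mol at B3LYP-D3(BJ)/def2-SVP, -23.0 kcal/mol at B3LYP-D3(BJ)/def2-TZVP: a shift of +6.1 kcal/mol. Over 52 counted steps of this class, the median shift is +6.9 kcal/mol, with eight of ten between +6.0 kcal/mol and +8.0 kcal/mol; this step is not among those counted; it lies inside that span. As to a further step of the class, add 6.9 kcal/mol to its reaction energy at B3LYP-D3(BJ)/def2-SVP to estimate the one at B3LYP-D3(BJ)/def2-TZVP, allowing 1.1 kcal/mol (how far that span reaches from its median); it is the shift's spread that the margin measures: how near either level comes to the true value is another matter. Applied to this step, the rule turns -29.1 kcal/mol into -22.2 kcal/mol (plus 6.9 kcal/mol), where B3LYP-D3(BJ)/def2-TZVP gives -23.0 kcal/mol, 0.8 kcal/mol away, inside the margin. On the same geometries the more reliable ωB97M-V/def2-TZVP gives this step a reaction energy of -28.5 kcal/mol.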